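Of the four paths by which the diene `CO[C:6]1=[CH:1][CH:2]=[CH:8]C1` and the aldehyde `FC(F)[CH:7]=[O:4]` can add to each other, which has the lowest barrier, and what goes along with that barrier?

All four paths share their start and the frame of the change. C6 carries the methoxy group, C8 is the opposite end of the diene, and a methylene carbon closes the five-membered ring between them. C7 carries the difluoromethyl group and is doubly bonded to O4. On every path two new bonds form, one to C7 and one to O4, each from one of the diene ends C6 and C8. C7-O4 drops to a single bond, C1-C6 and C8-C2 drop to single bonds, and C2-C1 rises to a double bond. At the transition state the reacting atoms form a ring of six atoms on each path.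

The paths differ in two things. One is which diene end takes which atom: on the meta paths C8-C7 and C6-O4 form, as in `CO[C:6]1=[CH:1][CH:2]=[CH:8]C1.FC(F)[CH:7]=[O:4]>>CO[C@:6]12C[C@H:8]([CH:2]=[CH:1]1)[C@H:7](C(F)F)[O:4]2`, and on the ortho paths C6-C7 and C8-O4 form, as in `CO[C:6]1=[CH:1][CH:2]=[CH:8]C1.FC(F)[CH:7]=[O:4]>>CO[C@:6]12C[C@H:8]([CH:2]=[CH:1]1)[O:4][C@H:7]2C(F)F`. The other is the name endo or exo, with difluoromethyl as the reference group, and the four products are endo meta `CO[C@@]12C=C[C@@H](C1)[C@H](C(F)F)O2`, exo meta `CO[C@@]12C=C[C@@H](C1)[C@@H](C(F)F)O2`, exo ortho `CO[C@@]12C=C[C@@H](C1)O[C@H]2C(F)F` and endo ortho `CO[C@]12C=C[C@H](C1)O[C@H]2C(F)F`. Which pair of new bonds comes with the lower barrier, does endo or exo, and how far have the bonds come at each transition state?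

Charges are IAO charges and bond orders are Wiberg bond orders in the IAO basis, at B3LYP-D3(BJ)/def2-SVP. With C8-C7 and C6-O4 forming, the two forming bonds have made 37% of their change in bond order on average at the transition state of the endo meta path, and the transition state of the endo meta path is early. With C6-C7 and C8-O4 forming, the two forming bonds have made 47% of their change in bond order on average at the transition state of the exo ortho path, and the transition state of the exo ortho path is central. C8-C7 and C6-O4 form again, and the two forming bonds have made 37% of their change in bond order on average at the transition state of the exo meta path, while the transition state of the exo meta path is early. C6-C7 and C8-O4 form again as well, and the two forming bonds have made 46% of their change in bond order on average at the transition state of the endo ortho path, while the transition state of the endo ortho path is central.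

Now the heights of the four saddle points. The level is ωB97M-V/def2-TZVP//B3LYP-D3(BJ)/def2-SVP in the gas phase, the energies are given in electronic energy and a barrier is counted from the separated molecules, unless something else is named. In the calculation, in rising order of the barrier in electronic energy above the separated molecules at ωB97M-V/def2-TZVP//B3LYP-D3(BJ)/def2-SVP in the gas phase: the endo meta path, 6.1 kcal/mol; the exo meta path, 8.0 kcal/mol; the endo ortho path, 15.6 kcal/mol; the exo ortho path, 18.2 kcal/mol. For the two meta paths, the endo meta path is favoured over the exo meta path, of the paths computed, and the barrier in electronic energy above the separated molecules at ωB97M-V/def2-TZVP//B3LYP-D3(BJ)/def2-SVP in the gas phase of the exo meta path lies 1.9 kcal/mol above that of the endo meta path. Set beside the ortho paths, the barrier in electronic energy above the separated molecules at ωB97M-V/def2-TZVP//B3LYP-D3(BJ)/def2-SVP in the gas phase of the endo meta path lies 9.5 kcal/mol below that of the endo ortho path. In the same comparison, the barrier in electronic energy above the separated molecules at ωB97M-V/def2-TZVP//B3LYP-D3(BJ)/def2-SVP in the gas phase of the endo meta path lies 12.1 kcal/mol below that of the exo ortho path.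

What sets the transition states apart? How evenly have the two bonds come along? In rising order of the synchronicity at the transition state: the endo meta path, 0.58, and the exo meta path, 0.58, about the same; the endo ortho path, 0.88, and the exo ortho path, 0.90, about the same. On the two meta paths, at the transition state of the endo meta path, C8-C7 is further along than C6-O4, and C8-C7 is further along than C6-O4 at the transition state of the exo meta path.

Charge is the next question, beginning with the diene ends. The calculation has C8 with a charge of -0.15 e at the transition state of the endo meta path beside C6 with a charge of 0.32 e. For the ortho bonds, it has C6 with a charge of 0.19 e at the transition state of the exo ortho path beside C8 with a charge of 0.00 e. At the other partner, in rising order of the charge on O4 at the transition state: the endo meta path, -0.53 e, and the exo meta path, -0.53 e, about the same; the endo ortho path, -0.45 e, and the exo ortho path, -0.45 e, about the same. On the carbon of that bond, in rising order of the charge on C7 at the transition state: the exo ortho path, 0.08 e, and the endo ortho path, 0.09 e, about the same; the endo meta path, 0.13 e, and the exo meta path, 0.13 e, about the same. Does the charge on C7 go along with the barrier here?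

Among the four paths, in every pair that differs in both, the lower barrier in electronic energy above the separated molecules at ωB97M-V/def2-TZVP//B3LYP-D3(BJ)/def2-SVP in the gas phase goes with the more positive charge on C7 at the transition state; in two further pairs the barrier differs though that charge does not.

Now the reaction energies. In rising order of the reaction energy in electronic energy between the separate, relaxed molecules of the two sides at ωB97M-V/def2-TZVP//B3LYP-D3(BJ)/def2-SVP in the gas phase: the endo meta path, -21.2 kcal/mol, and the exo meta path, -20.9 kcal/mol, about the same; the exo ortho path, -13.8 kcal/mol, and the endo ortho path, -13.7 kcal/mol, about the same. Does the reaction energy go along with the barrier here?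

Among the four paths, in every pair that differs in both, the lower barrier in electronic energy above the separated molecules at ωB97M-V/def2-TZVP//B3LYP-D3(BJ)/def2-SVP in the gas phase goes with the lower reaction energy between the separate, relaxed molecules of the two sides; in two further pairs the barrier differs though the reaction energy does not.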